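When someone quotes "the barrier" for this ring closure, which number do they mean?

Let us begin with the drawing and with what sits around the atoms that react: `COc1ccc(/[N:1]=[CH:6]/[C:3](C(F)(F)F)=[N+:8]=[N-:7])cc1>>COc1ccc(-[n:1]2[cH:6][c:3](C(F)(F)F)[n:8][n:7]2)cc1`. N1 carries the methoxyphenyl ring and is joined by a double bond to C6, a carbon with one hydrogen. C3, the neighbour of C6, carries the trifluoromethyl group and the diazo unit, with N8 attached to C3 and N7 at the open end. The product holds a five-membered ring. N1-N7 is the new bond that closes it. As drawn, from left to right, this step is a ring closure of an alpha-diazoimine to a 1,2,3-triazole.

What would one expect from these structures alone? The forecaster reasoned that the methoxyphenyl group would push electron density toward N1 and ease its attack on N7. The forecaster argued that the trifluoromethyl group should pull density out of C3 and make N7 less willing to bond, but was probably mistaken about N7, which such a pull makes more electrophilic. It expected that pull to raise the barrier a little. The forecaster reasoned that a high-energy diazo group and an imine would be traded for a triazole ring with one new bond. It expected that trade to run downhill. The trifluoromethyl group should trim the energy released.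

Now to the height itself. Any number needs a stated convention: the setting, unless another is named: electronic energy, ωB97M-V/def2-TZVP//B3LYP-D3(BJ)/def2-SVP, the gas phase, with a barrier measured from the minimum at the reactant end of the path. In that setting the calculation arrives at an 8.2 kcal/mol barrier at ωB97M-V/def2-TZVP//B3LYP-D3(BJ)/def2-SVP in the gas phase, in electronic energy, above the minimum at the reactant end of the path. On the height of this climb, the blind forecast of 12.0 kcal/mol for the barrier in electronic energy above the minimum at the reactant end of the path at ωB97M-V/def2-TZVP//B3LYP-D3(BJ)/def2-SVP in the gas phase proved 3.8 kcal/mol too high.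

Keep the same saddle point and change what is counted, one term at a time. Zero-point energy brings us to an 8.0 kcal/mol barrier at ωB97M-V/def2-TZVP//B3LYP-D3(BJ)/def2-SVP in the gas phase, in electronic energy with zero-point energy, above the minimum at the reactant end of the path. Enthalpy comes to a 7.4 kcal/mol barrier at ωB97M-V/def2-TZVP//B3LYP-D3(BJ)/def2-SVP in the gas phase, in enthalpy, above the minimum at the reactant end of the path. Free energy in its harmonic form comes out as an 8.9 kcal/mol barrier at ωB97M-V/def2-TZVP//B3LYP-D3(BJ)/def2-SVP in the gas phase, in free energy (harmonic, 1 atm), above the minimum at the reactant end of the path. The treatment of the low modes leads to an 8.7 kcal/mol barrier at ωB97M-V/def2-TZVP//B3LYP-D3(BJ)/def2-SVP in the gas phase, in free energy (low modes after Grimme, 1 atm), above the minimum at the reactant end of the path. A standard state is the reference at which every species is counted when a free energy is quoted: a fixed pressure for a gas, a fixed molar concentration for a dissolved species. Switching that reference gives an 8.9 kcal/mol barrier at ωB97M-V/def2-TZVP//B3LYP-D3(BJ)/def2-SVP in the gas phase, in free energy (harmonic, 1 M), above the minimum at the reactant end of the path. With the low-mode treatment kept, the same switch gives an 8.7 kcal/mol barrier at ωB97M-V/def2-TZVP//B3LYP-D3(BJ)/def2-SVP in the gas phase, in free energy (low modes after Grimme, 1 M), above the minimum at the reactant end of the path.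

Next we hold the geometries still and vary the method. On the geometries optimised at B3LYP-D3(BJ)/def2-SVP, the saddle point's and those of the minima on both sides, the barrier in electronic energy above the minimum at the reactant end of the path in the gas phase comes to 5.7 kcal/mol at B3LYP-D3(BJ)/def2-SVP, 5.5 kcal/mol at B3LYP-D3(BJ)/6-31G(d), 7.1 kcal/mol at PBE0-D3(BJ)/def2-TZVP and 8.2 kcal/mol at ωB97M-V/def2-TZVP. Each level can also be set against the one that produced those geometries. Set against B3LYP-D3(BJ)/def2-SVP, B3LYP-D3(BJ)/6-31G(d)//B3LYP-D3(BJ)/def2-SVP moves the barrier, counted from the minimum at the reactant end of the path, by 0.2 kcal/mol: the two values count as about the same; both barriers are in electronic energy in the gas phase. Next, set against B3LYP-D3(BJ)/def2-SVP, PBE0-D3(BJ)/def2-TZVP//B3LYP-D3(BJ)/def2-SVP raises the barrier, counted from the minimum at the reactant end of the path, by 1.4 kcal/mol; both barriers are in electronic energy in the gas phase.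

Where does the step lead? The path shows a reaction energy of -20.6 kcal/mol at B3LYP-D3(BJ)/def2-SVP in the gas phase, in electronic energy, between the minima at the two ends of the path. The step reaches a reaction energy of -25.5 kcal/mol at ωB97M-V/def2-TZVP//B3LYP-D3(BJ)/def2-SVP in the gas phase, in electronic energy, between the minima at the two ends of the path. The blind forecast of -36.0 kcal/mol for the reaction energy in electronic energy between the minima at the two ends of the path at ωB97M-V/def2-TZVP//B3LYP-D3(BJ)/def2-SVP in the gas phase proved 10.5 kcal/mol too low.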